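`CC(=O)[C:9]#[N+:5][O-:3].C1CC[C:2](=[S:7])CC1`

The ring to keep your eye on has five atoms: C9, N5 and O3 from one molecule, S7 and C2 from the other. Everything that follows hangs on those atoms. Here is the reaction as drawn: `CC(=O)[C:9]#[N+:5][O-:3].C1CC[C:2](=[S:7])CC1>>CC(=O)[C:9]1=[N:5][O:3][C:2]2(CCCCC2)[S:7]1`. As drawn, from left to right, this step is a 1,3-dipolar cycloaddition of a nitrile oxide to a thiocarbonyl group.

On the left stands `CC(=O)[C:9]#[N+:5][O-:3]`. An acetyl group hangs on C9, C9 is triple-bonded to N5, and N5 is joined to O3. N5 carries the formal plus charge and O3 the formal minus charge. Beside it stands `[S:7]=[C:2]1CCCCC1`, a saturated carbon ring in which C2 carries S7 through a double bond. On the right, `CC(=O)[C:9]1=[N:5][O:3][C:2]2(CCCCC2)[S:7]1` has its two rings sharing C2, and the acetyl group stays on C9. Reading across the drawing, two bonds form, C9-S7 and O3-C2. S7-C2 drops to a single bond. C9-N5 is drawn triple on the left and double on the right. N5 and O3 carry no formal charges on the right. The new ring is closed by C9-S7 on one side and O3-C2 on the other. The methyl of the acetyl group and the remaining carbons of the saturated ring look the same on both sides of the arrow.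

So much for the drawing. The level is B3LYP-D3(BJ)/def2-SVP in the gas phase and the energies are given in electronic energy, unless something else is named; a barrier is counted from the complex of the two partners. The charges are IAO charges and the bond orders are of Wiberg's kind, in the IAO basis.

The atom pairs to watch on the path are C9 with S7 and O3 with C2, the ends of the new bonds. How far apart do these pairs stand on the way up, and how high is the energy there? 24% into the stretch of the path in which the bonds change, the electronic energy at B3LYP-D3(BJ)/def2-SVP in the gas phase stands at 7.0 kcal/mol above the complex of the two partners; C9-S7 is 2.59 Å long (bond order 0.16), O3-C2 is 2.46 Å long (0.13).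

Where does the transition state lie? The transition state comes at 35% of the stretch of the path in which the bonds change. Judged by how far the bond changes have come at the transition state, 24% on average (under 40% early, over 60% late), the transition state is early; the per cent of the stretch says where it lies on the way, which is another measure.

How high does the path stand at that saddle point? The calculation gives a barrier of 7.7 kcal/mol in electronic energy above the complex of the two partners at B3LYP-D3(BJ)/def2-SVP in the gas phase. Beside it stands a barrier of 9.6 kcal/mol in electronic energy above the complex of the two partners at ωB97M-V/def2-TZVP//B3LYP-D3(BJ)/def2-SVP in the gas phase. The path runs in one stage.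

Back to C9 with S7 and O3 with C2. How long are C9-S7 and O3-C2 further on? 98% into the stretch of the path in which the bonds change, the electronic energy at B3LYP-D3(BJ)/def2-SVP in the gas phase stands at 24.5 kcal/mol below the complex of the two partners; C9-S7 is 1.85 Å long (bond order 0.99), O3-C2 is 1.54 Å long (0.84). At 98% of that stretch the path is not yet at its end: the energy there lies 7.1 kcal/mol above the minimum at the product end of the path. For the step as a whole, the calculation finds a reaction energy in electronic energy between the minima at the two ends of the path at B3LYP-D3(BJ)/def2-SVP in the gas phase that comes to -31.6 kcal/mol. On the same geometries the more reliable ωB97M-V/def2-TZVP gives this step a reaction energy of -40.7 kcal/mol.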